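The bonds to make and break stand in `COC(OC)[C-:3]([CH:7]=[CH2:4])[N+:2](C)=[CH2:8]>>COC(OC)[C:3]1=[CH:7][CH2:4][CH2:8][N:2]1C`: C8-C4 has to be made, and the drawn double bonds N2-C8 and C7-C4 each have to give up one of their two bonds. As drawn, from left to right, this step is a 1,5-electrocyclisation of a C-vinyl azomethine ylide.

The left-hand molecule is an open chain, neutral overall, with two formal charges side by side: minus on C3, plus on N2. N2 holds a methyl group and is double-bonded to C8, a bare methylene end. C3 stands between N2 and C7 and also bears the dimethoxymethyl group, a carbon with two methoxy groups and one hydrogen. C7 has one hydrogen and is double-bonded to C4, the second methylene end. The right-hand molecule is a five-membered ring of N2, C3, C7, C4 and C8, with no formal charges. C8-C4 is the new bond, and it joins the two methylene ends. N2-C8 drops to a single bond, C7-C4 drops to a single bond, and C3-C7 rises to a double bond. No pair of atoms loses its bond altogether.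

A reaction energy is the difference between the reactant and the product, each at its lowest located minimum; the two levels differ in how the energy is computed, not in the structures: the geometries are those of B3LYP-D3(BJ)/def2-SVP; the comparison is of electronic energies in the gas phase. The reaction energy of this step is -38.7 kcal/mol at B3LYP-D3(BJ)/def2-SVP, -46.3 kcal/mol at ωB97M-V/def2-TZVP: a shift of -7.6 kcal/mol. In this class, with 124 steps counted, the median shift is -6.4 kcal/mol and eight of ten fall between -8.1 kcal/mol and -3.9 kcal/mol; among those counted, this step lies inside that span. For a further step in this class, its reaction energy at B3LYP-D3(BJ)/def2-SVP less 6.4 kcal/mol stands for the one at ωB97M-V/def2-TZVP, with a margin of 2.5 kcal/mol, that span's farthest reach from its median; that margin is on the change of level alone. Applied to this step, the rule turns -38.7 kcal/mol into -45.1 kcal/mol (less 6.4 kcal/mol); the calculation at ωB97M-V/def2-TZVP has -46.3 kcal/mol, a gap of 1.2 kcal/mol, inside the margin.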